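The bonds to make and break are all in one drawing: `CC[CH2:5][C:7]1([Se@@:9](C)=[O:2])CCC1>>CC[CH:5]=[C:7]1CCC1.C[Se:9][OH:2]`. H5-O2 forms, H5-C5 breaks and C7-Se9 breaks. In the drawn alkene, C5-C7 rises to a double bond, and in the selenium fragment, Se9-O2 drops to a single bond. The step drawn here, read from left to right, is a selenoxide syn elimination.

Let us walk along the left side, `CC[CH2:5][C:7]1([Se@@:9](C)=[O:2])CCC1`. Se9 carries O2, a methyl group and C7. C7 is a member of a four-membered ring, and C5, bonded to C7, bears H5 and an ethyl group. On the right stand `CC[CH:5]=[C:7]1CCC1` and the small selenium molecule `C[Se:9][OH:2]`, with the former H5 on O2.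

We locate the saddle point and the minima on both sides at B3LYP-D3(BJ)/def2-SVP, and every other level on our list is a single point on those geometries. Two questions go on the board. How high is the barrier where the geometries were found? And what does each of the other levels give for this one saddle point?

One convention comes ahead of any energy: unless something else is named, barriers are counted from the reactant at its lowest located minimum and given in electronic energy, in the gas phase, at B3LYP-D3(BJ)/def2-SVP.

We begin where the geometries were found, and the calculation gives a barrier of 20.5 kcal/mol above the reactant at its lowest located minimum, in electronic energy at B3LYP-D3(BJ)/def2-SVP in the gas phase. What separates the two sides of the drawing? Here we have a 4.8 kcal/mol reaction energy between the separate, relaxed molecules of the two sides, in electronic energy at B3LYP-D3(BJ)/def2-SVP in the gas phase.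

Now we stay with this functional and exchange the basis set. The first exchange brings a barrier of 22.6 kcal/mol above the reactant at its lowest located minimum, in electronic energy at B3LYP-D3(BJ)/6-31G(d)//B3LYP-D3(BJ)/def2-SVP in the gas phase. For the two sides, we write down a 7.3 kcal/mol reaction energy between the separate, relaxed molecules of the two sides, in electronic energy at B3LYP-D3(BJ)/6-31G(d)//B3LYP-D3(BJ)/def2-SVP in the gas phase. Against our starting entry, in electronic energy in the gas phase, the change from B3LYP-D3(BJ)/def2-SVP to B3LYP-D3(BJ)/6-31G(d)//B3LYP-D3(BJ)/def2-SVP raises the barrier, counted from the reactant at its lowest located minimum, by 2.1 kcal/mol.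

The second exchange of basis set brings a barrier of 23.0 kcal/mol above the reactant at its lowest located minimum, in electronic energy at B3LYP-D3(BJ)/def2-TZVP//B3LYP-D3(BJ)/def2-SVP in the gas phase. Beside it goes a 4.3 kcal/mol reaction energy between the separate, relaxed molecules of the two sides, in electronic energy at B3LYP-D3(BJ)/def2-TZVP//B3LYP-D3(BJ)/def2-SVP in the gas phase. We note the shift as well: in electronic energy in the gas phase, the change from B3LYP-D3(BJ)/def2-SVP to B3LYP-D3(BJ)/def2-TZVP//B3LYP-D3(BJ)/def2-SVP raises the barrier, counted from the reactant at its lowest located minimum, by 2.5 kcal/mol.

Next we change the functional and hold on to the basis set just used. This column of the board has a barrier of 24.9 kcal/mol above the reactant at its lowest located minimum, in electronic energy at PBE0-D3(BJ)/def2-TZVP//B3LYP-D3(BJ)/def2-SVP in the gas phase. The two sides stand at an 8.7 kcal/mol reaction energy between the separate, relaxed molecules of the two sides, in electronic energy at PBE0-D3(BJ)/def2-TZVP//B3LYP-D3(BJ)/def2-SVP in the gas phase. Once again we write the shift: in electronic energy in the gas phase, the change from B3LYP-D3(BJ)/def2-SVP to PBE0-D3(BJ)/def2-TZVP//B3LYP-D3(BJ)/def2-SVP raises the barrier, counted from the reactant at its lowest located minimum, by 4.4 kcal/mol.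

One functional remains, and we take it with two basis sets, beginning with that of the geometries. The calculation now places a barrier of 26.3 kcal/mol above the reactant at its lowest located minimum, in electronic energy at ωB97X-D/def2-SVP//B3LYP-D3(BJ)/def2-SVP in the gas phase. Across the drawing we find a 4.6 kcal/mol reaction energy between the separate, relaxed molecules of the two sides, in electronic energy at ωB97X-D/def2-SVP//B3LYP-D3(BJ)/def2-SVP in the gas phase. For this column, in electronic energy in the gas phase, the change from B3LYP-D3(BJ)/def2-SVP to ωB97X-D/def2-SVP//B3LYP-D3(BJ)/def2-SVP raises the barrier, counted from the reactant at its lowest located minimum, by 5.8 kcal/mol.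

Our final column pairs this functional with the basis set of the two columns before. There the saddle point stands at a barrier of 29.1 kcal/mol above the reactant at its lowest located minimum, in electronic energy at ωB97X-D/def2-TZVP//B3LYP-D3(BJ)/def2-SVP in the gas phase. The two sides of the drawing come to a 5.5 kcal/mol reaction energy between the separate, relaxed molecules of the two sides, in electronic energy at ωB97X-D/def2-TZVP//B3LYP-D3(BJ)/def2-SVP in the gas phase. We close the board with the shift: in electronic energy in the gas phase, the change from B3LYP-D3(BJ)/def2-SVP to ωB97X-D/def2-TZVP//B3LYP-D3(BJ)/def2-SVP raises the barrier, counted from the reactant at its lowest located minimum, by 8.6 kcal/mol.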